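In `C[C:5](=[O:7])/[CH:3]=[C:4](/c1ccccc1F)[CH3:1]>>C/[C:5]([OH:7])=[CH:3]/[C:4](c1ccccc1F)=[CH2:1]`, the bond H1-O7 has to be made and the bond H1-C1 has to be broken. The step drawn here, read from left to right, is a [1,5] sigmatropic shift of hydrogen from a methyl group, cis to the carbonyl group, to the oxygen of an enone or enal, giving a dienol.

What is the reactant? It is an open-chain enone. C5 is the carbonyl carbon, double-bonded to O7, and it bears a methyl group besides its single bond to C3. C3 carries one hydrogen and is double-bonded to C4. C4 bears an ortho-fluorophenyl group and the methyl carbon C1. H1 is one of the three hydrogens on C1.

What is new in the product? C1-C4 rises to a double bond. C3-C5 rises to a double bond. C4-C3 drops to a single bond. C5-O7 drops to a single bond. O7 now bears the former H1 as a hydroxyl group on C5, and C1 is a methylene end with two hydrogens.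

In the steps of this class one molecule passes through the saddle point; either barrier is a height above the reactant at its lowest located minimum; energies, harmonic frequencies and geometries are from B3LYP-D3(BJ)/def2-SVP, gas phase. Zero-point energy is what a molecule's vibrations keep at absolute zero; a barrier takes in its change from starting point to saddle point. The correction of -2.5 kcal/mol carries this step's electronic barrier, 26.7 kcal/mol, to the barrier with zero-point energy, 24.2 kcal/mol. Over 225 counted steps of the class: a median correction of -2.6 kcal/mol, -2.8 kcal/mol to -2.5 kcal/mol for four in five; this step's correction lies at the upper end of that range. For a further step of the class: its electronic barrier less 2.6 kcal/mol, margin 0.2 kcal/mol: enough in at least four of five counted steps. Here: 26.7 kcal/mol less 2.6 kcal/mol leaves 24.1 kcal/mol, against 24.2 kcal/mol computed: 0.1 kcal/mol apart, inside the margin.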